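Both reactions join a diene to the same alkene, `[CH2:2]=[C:6](C)[N+](=O)[O-]`, whose C6 bears a nitro group and a methyl group, while C2 is a bare methylene end. The diene is `[CH2:8]=[CH:1]/[CH:4]=[CH:7]/C` in the methyl member and `[CH2:8]=[CH:1]/[CH:4]=[CH:7]/OC` in the methoxy member. Its terminus C8 is a methylene end as well, and its other terminus C7 carries the group that varies. That group sits on an atom that gains a bond: C8-C2 and C7-C6 form, and a ring of six atoms closes. C1-C4 rises to a double bond, while C8-C1, C4-C7 and C2-C6 each drop to a single bond. Both members pass through an exo transition state in which the reacting atoms form a ring of six atoms.

The forecaster reasoned that the nitro group would make the alkene a strong acceptor. It reasoned that the reaction would then be driven by the donor ability of the diene. The forecaster thought that a methoxy group would be a much stronger donor than a methyl group. It argued that the oxygen lone pair would feed directly into the diene pi system and that a methyl group would donate only weakly. The forecaster expected the methoxy member to have the clearly lower barrier, and it guessed a figure for the gap.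

The level is ωB97M-V/def2-TZVP//B3LYP-D3(BJ)/def2-SVP in the gas phase and the energies are given in electronic energy, unless something else is named; a barrier is counted from the separated molecules. The blind forecast that the methoxy member would have the lower barrier holds: the barrier in electronic energy above the separated molecules at ωB97M-V/def2-TZVP//B3LYP-D3(BJ)/def2-SVP in the gas phase for the methoxy member, 13.6 kcal/mol, is lower than that for the methyl member, 15.3 kcal/mol. As for the size of the gap, the blind forecast of 3.0 kcal/mol for the gap by which the methoxy member would lie below the other, both barriers taken in electronic energy above the separated molecules at ωB97M-V/def2-TZVP//B3LYP-D3(BJ)/def2-SVP in the gas phase, came out 1.3 kcal/mol too large, which counts as a hit. Member against member, the barrier in electronic energy above the separated molecules at ωB97M-V/def2-TZVP//B3LYP-D3(BJ)/def2-SVP in the gas phase of the methoxy member lies 1.7 kcal/mol below that of the methyl member.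

The bond to look at next is C7-C6, which forms at the carbon that carries the varied group. Bond orders are Wiberg bond orders in the IAO basis and charges are IAO charges, at B3LYP-D3(BJ)/def2-SVP. For this bond, the share of its change in bond order that C7-C6 has made at the transition state of the methoxy member, 13%, is smaller than that at the transition state of the methyl member, 19%. The other new bond is C8-C2, between the two methylene ends. C8-C2 is further along than C7-C6 at the transition state of the methyl member, and C8-C2 is further along than C7-C6 at the transition state of the methoxy member. Around that bond, the two members are about the same in the share of its change in bond order that C8-C2 has made, the charge on C8 and the charge on C2, all at the transition state. On the carbon that bears the varied group, the charge on C7 at the transition state of the methyl member, -0.07 e, is more negative than that at the transition state of the methoxy member, 0.12 e. Across the forming bond stands C6, the carbon with the nitro group. The methyl member has a charge of 0.03 e on C6 at the transition state of the methyl member, and the methoxy member has a charge of 0.01 e on C6 at the transition state of the methoxy member. Along the path, the transition state is early in both members.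

The products are `C[C@@H]1C=CCC[C@@]1(C)[N+](=O)[O-]` and `CO[C@H]1C=CCC[C@]1(C)[N+](=O)[O-]`. Where the step ends, the reaction energy in electronic energy between the separate, relaxed molecules of the two sides at ωB97M-V/def2-TZVP//B3LYP-D3(BJ)/def2-SVP in the gas phase for the methoxy member, -44.0 kcal/mol, is higher than that for the methyl member, -47.5 kcal/mol. For comparison, the barrier in electronic energy above the separated molecules at B3LYP-D3(BJ)/def2-SVP in the gas phase for the methoxy member, 4.0 kcal/mol, is lower than that for the methyl member, 6.9 kcal/mol.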